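`[Cl:7][c:6]1[c:1]([cH:8]c([N+]([O-])=O)c(c1)Cl)-[c:4]1[n:9]c2sc(cn2[c:2]1C1C(=C(C)NC(=[C:5]1C(OCC)=O)C)C(OCC)=O)Cl`

The part that moves is the bond C4-C1, which joins a fused pair of rings to a benzene ring. `[Cl:7][c:6]1[c:1]([cH:8]c([N+]([O-])=O)c(c1)Cl)-[c:4]1[n:9]c2sc(cn2[c:2]1C1C(=C(C)NC(=[C:5]1C(OCC)=O)C)C(OCC)=O)Cl` A dihydropyridine ring with ethyl esters and methyl groups hangs off the fused rings, and the benzene ring holds chlorines and a nitro group. The step is the passage of two linked aromatic rings through one plane. Of the four atoms beside the axis, C2 bears a branched alkyl carbon, N9 is bare, C6 bears a chlorine and C8 bears a hydrogen. OrbMol v2 (a neural network potential) produced both geometries and energies.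

The forecaster weighed the flat form contact by contact. Cl7 would sit against the bare N9, which was no severe squeeze, yet the chlorine and the nitrogen lone pair would repel each other at some cost. On the other edge, H8 was pushed toward the tetrahedral carbon on C2, but the outward splay of the ring and the give of a small hydrogen kept that contact moderate. The dihydropyridine ring, with its esters above and below the plane, was judged to stay roughly perpendicular to the fused rings, though it had to tilt as the benzene ring went by. The forecaster also reckoned that the twisted start enjoyed contact between the electron-poor nitrophenyl ring and those neighbours, an attraction lost on flattening and poorly repaid by the conjugation gained. Adding these up, the forecaster settled on a moderate barrier, well short of those of hindered biaryls. The start was taken to be strongly twisted, with the chlorine and the large neighbour at C2 both favouring a turn, though not all the way to perpendicular.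

The potential approximates ωB97M-V/def2-TZVPD. Here is the geometry it returned, walked along the turn. At the saddle point C2 faces C8 and N9 faces C6. The angle between the two ring planes goes from about 70° in the form it leaves to 2° in the transition state and to about 70° in the form it reaches. The forecast of 65° for the twist at the start was about 5° too narrow. Now follow the benzene ring into the top of the path. The torsion C2-C4-C1-C6 measures 178° in the transition state. At the transition state, where C2 meets C8, C5···H8 is down to 2.44 Å. Where N9 passes C6, the nearest approach is N9···Cl7 at 2.87 Å. C4-C1 passes from 1.47 Å in the form it leaves to 1.48 Å in the transition structure and to 1.47 Å in the form it reaches. The angle C2-C4-C1 reads 130° at the saddle point, against 125° in the form it leaves and 126° in the form it reaches.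

Those are the shape figures, and the energy comes next. Energies are gas-phase electronic energy, measured from the starting form. The path climbs to a saddle point 9.3 kcal/mol above the start. The barrier belongs to one initial conformer. The guess of 10.0 kcal/mol for the barrier turned out 0.7 kcal/mol too high. End minus start comes to 0.6 kcal/mol, and the two count as level. Only this passage was computed, not the one that brings C2 past C6.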